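Let me work this through from the drawing. The azide is `C=C[N:7]=[N+:9]=[N-:4]`. N7 carries the vinyl group, N9 stands in the middle and N4 is the terminal nitrogen. The alkene of the methoxy member is `CO[C:6](C)=[CH2:1]`, and that of the acetyl member is `CC(=O)[C:6](C)=[CH2:1]`. C1 is a bare methylene end. C6 carries a methyl group and the group that varies. Drawn out, the methoxy reaction is `C=C[N:7]=[N+:9]=[N-:4].CO[C:6](C)=[CH2:1]>>C=C[N:7]1[N:9]=[N:4][C@@:6](C)(OC)[CH2:1]1`. Two bonds form: N7-C1 and N4-C6. That closes a five-membered ring. The one change therefore sits directly on an atom that gains a bond.

The forecaster reasoned that the acetyl group would lower the empty orbital of the alkene and put its larger lobe on C1. It argued that the filled azide orbital would have its larger lobe on N7, so N7 should reach C1 in a matched orientation. The forecaster thought that the methoxy group would raise the filled orbital of the alkene and concentrate it on C1. That should favour N4 on C1 and N7 on C6, the reverse of the bonds drawn here. The forecaster concluded that the methoxy member would pass through a mismatched transition state. The forecaster expected the acetyl member to have the clearly lower barrier.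

Here the level is ωB97M-V/def2-TZVP//B3LYP-D3(BJ)/def2-SVP in the gas phase, energies are told in electronic energy and a barrier is measured from the separated molecules, save where something else is named. On the ranking of the two members, the blind forecast that the acetyl member would have the lower barrier holds: the barrier in electronic energy above the separated molecules at ωB97M-V/def2-TZVP//B3LYP-D3(BJ)/def2-SVP in the gas phase for the methoxy member, 27.7 kcal/mol, is higher than that for the acetyl member, 18.6 kcal/mol. The blind forecast of 4.0 kcal/mol for the gap by which the acetyl member would lie below the other, both barriers taken in electronic energy above the separated molecules at ωB97M-V/def2-TZVP//B3LYP-D3(BJ)/def2-SVP in the gas phase, came out 5.1 kcal/mol too small.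

I keep the one change in view. With the methoxy group in place of the acetyl group on C6, the barrier in electronic energy above the separated molecules at ωB97M-V/def2-TZVP//B3LYP-D3(BJ)/def2-SVP in the gas phase of the methoxy member lies 9.1 kcal/mol above that of the acetyl member. I look at the pair of barriers once more. The barrier in electronic energy above the separated molecules at B3LYP-D3(BJ)/def2-SVP in the gas phase for the acetyl member, 11.9 kcal/mol, is lower than that for the methoxy member, 20.3 kcal/mol. Where does the step end? The reaction energy in electronic energy between the separate, relaxed molecules of the two sides at ωB97M-V/def2-TZVP//B3LYP-D3(BJ)/def2-SVP in the gas phase for the methoxy member, -30.8 kcal/mol, is higher than that for the acetyl member, -32.2 kcal/mol.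

Now the transition states. Bond orders are Wiberg bond orders in the IAO basis and charges are IAO charges, at B3LYP-D3(BJ)/def2-SVP. The transition state is early in both members. I take the two forming bonds and N7 next. The two members are about the same in the share of its change in bond order that N7-C1 has made, the share of its change in bond order that N4-C6 has made and the charge on N7, all at the transition state.

The varied group stands on C6. I ask about that atom now. The charge on C6 at the transition state of the methoxy member, 0.21 e, is more positive than that at the transition state of the acetyl member, -0.06 e. Then I go across the old double bond to C1. The charge on C1 at the transition state of the acetyl member, -0.21 e, is more positive than that at the transition state of the methoxy member, -0.28 e. One reacting atom remains, the terminal nitrogen that meets C6. The charge on N4 at the transition state of the methoxy member, -0.20 e, is more negative than that at the transition state of the acetyl member, -0.15 e.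

Does the charge on N4 at the transition state go along with the barrier here?

In this pair the lower barrier in electronic energy above the separated molecules at ωB97M-V/def2-TZVP//B3LYP-D3(BJ)/def2-SVP in the gas phase goes with the less negative charge on N4 at the transition state.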